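`FC(F)[C:7](=[CH2:3])[N-:2][N+:5]#[C:6]c1ccccc1>>FC(F)[C:7]1=[N:2][N:5]=[C:6](c2ccccc2)[CH2:3]1`

`C[C:7](=[CH2:3])[N-:2][N+:5]#[C:6]c1ccccc1>>C[C:7]1=[N:2][N:5]=[C:6](c2ccccc2)[CH2:3]1`

The pair shown is made of two reactions of a single class: each time, from left to right as drawn, a 1,5-electrocyclisation of an N-vinyl nitrile imine.

The two structures differ at a single place: the difluoromethyl member bears a difluoromethyl group on C7, and the methyl member bears a methyl group on that same atom. On the left-hand side of each member stands an open chain. Its terminal methylene carbon C3 is doubly bonded to C7, C7 is singly bonded to N2, which carries the formal negative charge, N2 is bonded to N5, which carries the formal positive charge, and N5 is triply bonded to C6, which bears a phenyl group. On the right-hand side of each member stands one neutral five-membered ring. Its ring atoms run C3, C7, N2, N5, C6 and back to C3. The new bond is C6-C3, which closes the ring and joins the two ends of the chain. N2-C7 rises to a double bond, C7-C3 drops to a single bond, and C6-N5 is drawn triple on the left and double on the right. No bond between two atoms is broken outright, and both formal charges are gone. The changed group is attached directly to C7, an atom whose bonds change, on both sides: in the ring it stands on the carbon that lies between N2 and C3.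

Lower means more negative or less positive, and a lower member is named only where the two differ by more than 1.0 kcal/mol; only the medium changes; the reaction energies stay electronic and at B3LYP-D3(BJ)/def2-SVP; reactants and products keep their gas-phase structures, and the solvent model is applied to these in a single-point calculation; a reaction energy is, for both members, the difference between the reactant and the product, each at its lowest located minimum, left-hand side subtracted from right-hand side.

Taken in the gas phase, the reaction energy is -38.7 kcal/mol in the difluoromethyl member's case and -40.3 kcal/mol in the methyl member's: a difference of 1.6 kcal/mol, and the methyl member lies lower.

In a conductor-like polarizable continuum model of toluene, -40.3 kcal/mol is computed as the reaction energy of the difluoromethyl member, -42.6 kcal/mol as that of the methyl member; the two differ by 2.3 kcal/mol, with the methyl member the lower.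

The difference, the methyl member's reaction energy less the difluoromethyl member's, is what a formal exchange would cost or give: the methyl member's reaction forwards together with the difluoromethyl member's backwards.

The shifts from the gas phase to the conductor-like model of toluene are -1.6 kcal/mol (the difluoromethyl member) and -2.3 kcal/mol (the methyl member); the difference between the two changes by 0.7 kcal/mol, from -1.6 kcal/mol to -2.3 kcal/mol.

Within the class (86 counted pairs from 59 reactions), 0.3 kcal/mol is the median size of a difference's change, 1.7 kcal/mol that of a reaction energy's shift; in eight pairs out of ten the change is 0.5 kcal/mol or less; for the 54 pairs that can be ranked in the gas phase, the ranking in the conductor-like model of toluene is the same in 49, reversed in none and too close to call in 5; this pair is one of the pairs counted for the class.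

Looking ahead to the next pair of this class, no correction is applied: the difference in the gas phase is taken over in the conductor-like model of toluene, and eight times out of ten that misses by 0.5 kcal/mol or less; the ranking is kept in 49 of 54 ranked pairs; one reaction energy alone shifts by 1.7 kcal/mol in the median, at least double the 0.3 kcal/mol of a difference; agreement between the two settings is counted; the accuracy of the continuum model is a separate matter.

This pair's own difference changes by 0.7 kcal/mol between the two settings, outside the rule's 0.5 kcal/mol; the ranking is the same both times: the methyl member lies lower in the gas phase and in the conductor-like model of toluene.

How often such an estimate holds was counted on some computed cases of the class; for further cases it may hold less often.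

The gas-phase reaction energies are better taken from ωB97M-V/def2-TZVP, which on the same geometries gives -50.5 kcal/mol for the difluoromethyl member and -51.4 kcal/mol for the methyl member.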